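Bonds to make, reading off `CC(C)/[CH:2]=[S+:8]/[O-:7].CCOC(=O)[C:5]#[CH:1]>>CCOC(=O)[C:5]1=[CH:1][C@@H:2](C(C)C)[S:8][O:7]1`: C2-C1 and O7-C5. Nothing breaks outright as drawn. C2-S8 drops to a single bond. C1-C5 starts as a triple bond and ends as a double bond. S8-O7 is drawn as a single bond on both sides, with a formal plus on S8 and a formal minus on O7 on the left, and no formal charge on either atom in the product.

So who brings what? `CC(C)/[CH:2]=[S+:8]/[O-:7]` brings three atoms in a row, C2, S8 and O7, and `[CH:1]#[C:5]C(=O)OCC` brings two, C1 and C5. C2 carries the isopropyl group and one hydrogen. C5 carries the ethyl ester group, and C1 is the end of the triple bond, with its hydrogen.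

Which end goes to which? As drawn, O7 ends up on the carbon with the ester group, and C2 ends up on the carbon with the hydrogen. Walking round `CCOC(=O)[C:5]1=[CH:1][C@@H:2](C(C)C)[S:8][O:7]1` gives O7, C5, C1, C2, S8 and back to O7: a five-membered ring in which sulfur and oxygen are bonded to each other. C2 now has four different groups on it (hydrogen, isopropyl, C1 and S8), and it is drawn as a stereocentre with one configuration.

Both new bonds belong to the same step, and at its saddle point the reacting atoms form a ring of five atoms. How high is that saddle point?

Each number in a solvent rests on single points at the gas-phase geometries, in electronic energy at B3LYP-D3(BJ)/def2-SVP, and is set against the gas phase; the barrier is counted from the complex of the two partners; up to 0.5 kcal/mol counts as about the same. The calculation gives this step a barrier of 16.3 kcal/mol in the gas phase. The ester group stays on C5 and the isopropyl group stays on C2 in the drawn product. In acetonitrile the conductor-like model lowers the barrier by 1.2 kcal/mol and SMD lowers it by 1.9 kcal/mol. In toluene the conductor-like model lowers the barrier by 0.6 kcal/mol and SMD lowers it by 1.2 kcal/mol. Of the two solvents in the conductor-like model, acetonitrile gives the lower barrier, by 0.6 kcal/mol. By charge is meant the IAO charge. The labelled atoms are C2, S8 and O7 of one partner and C1 and C5 of the other: C2-C1 and O7-C5 form, C2-S8 drops to a single bond, C1-C5 goes from triple to double, and S8-O7 is drawn single throughout. At the transition state the labelled atoms bear 0.34 e less charge, signs aside, than at the reactant end of the path. Of every 100 steps computed alike whose labelled atoms bear over 0.10 e less charge, signs aside, at the transition state, acetonitrile in the conductor-like model lowers the barrier in 31, leaves it about the same in 35 and raises it in 34: this step is one of the 31 with the lower barrier; in SMD acetonitrile lowers this step's barrier. With the geometries unchanged, a better level, ωB97M-V/def2-TZVP, gives this step a gas-phase barrier of 23.4 kcal/mol.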